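One position changes in today's case, and you keep your eye on it: the group on the methylene carbon of the aldehyde, the carbon joined to the carbonyl carbon. Four groups are tried there: fluoro, pentafluorophenyl, 3,5-difluorophenyl and 2-furyl. Everything else stays put. The partner is always the diene `C=C/C=C/Cl`.

Write out the fluoro member with its reacting atoms labelled: `Cl/[CH:6]=[CH:4]/[CH:1]=[CH2:5].FC[CH:8]=[O:3]>>FC[C@H:8]1[CH2:5][CH:1]=[CH:4][C@H:6](Cl)[O:3]1`. What do you see? The diene chain runs C5, C1, C4, C6, with the chlorine on C6. The aldehyde brings C8 and O3. Two bonds form, C5-C8 and C6-O3, and a ring closes. Count the ring atoms in the product `FC[C@H:8]1[CH2:5][CH:1]=[CH:4][C@H:6](Cl)[O:3]1`: C8, C5, C1, C4, C6 and O3, six in all. In the same step, C1-C4 rises to a double bond, C5-C1 drops to a single bond, C4-C6 drops to a single bond and C8-O3 drops to a single bond. The labels carry over unchanged to all four members. At the transition state of every member the reacting atoms form a ring of six atoms.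

Where does the variation sit? Put the four aldehydes next to each other: `[O:3]=[CH:8]CF`, `[O:3]=[CH:8]Cc1c(F)c(F)c(F)c(F)c1F`, `[O:3]=[CH:8]Cc1cc(F)cc(F)c1` and `[O:3]=[CH:8]Cc1ccco1`. In each one the group hangs on the methylene carbon, and that methylene is bonded to C8. The group touches neither C8 nor O3 directly. Both the methylene and the group stay outside the new ring.

How do you sort them as drawn? The fluoro member puts a single fluorine atom on the methylene. The other three put a ring there, joined through a ring carbon. Two of those rings are benzene rings carrying fluorine: five fluorine atoms in the pentafluorophenyl member, two in the 3,5-difluorophenyl member. The ring carbons next to the attachment point bear fluorine in the pentafluorophenyl member and hydrogen in the 3,5-difluorophenyl member. The third ring, in the 2-furyl member, has five atoms, one of them an oxygen, and that oxygen stands next to the carbon that carries the methylene.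

Three questions now stand open. How high is the barrier for each member? Does anything else change from member to member along with it? And what does the transition state itself look like?

One convention for the energies: the setting, unless another is named: electronic energy, ωB97M-V/def2-TZVP//B3LYP-D3(BJ)/def2-SVP, the gas phase, with a barrier measured from the separated molecules. Each member's transition state is the exo one; the endo paths are not compared here.

Start with the barriers. In the calculation, in rising order of the barrier in electronic energy above the separated molecules at ωB97M-V/def2-TZVP//B3LYP-D3(BJ)/def2-SVP in the gas phase: the 3,5-difluorophenyl member, 22.7 kcal/mol, and the 2-furyl member, 22.8 kcal/mol, and the fluoro member, 22.9 kcal/mol, about the same; the pentafluorophenyl member, 24.3 kcal/mol. For the whole series the calculation finds a range of 1.6 kcal/mol between the lowest and the highest value of the barrier in electronic energy above the separated molecules at ωB97M-V/def2-TZVP//B3LYP-D3(BJ)/def2-SVP in the gas phase in the series.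

Now take one other quantity at a time. What about the energy of the whole reaction, from the two molecules to the ring? Computed for the same four, in rising order of the reaction energy in electronic energy between the separate, relaxed molecules of the two sides at ωB97M-V/def2-TZVP//B3LYP-D3(BJ)/def2-SVP in the gas phase: the fluoro member, -34.6 kcal/mol, and the 3,5-difluorophenyl member, -34.2 kcal/mol, and the pentafluorophenyl member, -34.2 kcal/mol, and the 2-furyl member, -34.1 kcal/mol, about the same.

Next, the geometry. How long is C6-O3 at the transition state? In the optimised structures, in rising order of the length of C6-O3 at the transition state: the pentafluorophenyl member, 2.06 Å, and the 2-furyl member, 2.08 Å, and the 3,5-difluorophenyl member, 2.08 Å, about the same; the fluoro member, 2.13 Å. And its partner, C5-C8? The computed geometries have C5-C8 at 1.98 Å at the transition state of the fluoro member and C5-C8 at 2.02 Å at the transition state of the pentafluorophenyl member. Beside them stand C5-C8 at 2.00 Å at the transition state of the 3,5-difluorophenyl member and C5-C8 at 2.00 Å at the transition state of the 2-furyl member.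

Charges are IAO charges and bond orders are Wiberg bond orders in the IAO basis, at B3LYP-D3(BJ)/def2-SVP.

Which of the two new bonds has come further in each member? At the transition state of the fluoro member, C5-C8 is further along than C6-O3, and C5-C8 is further along than C6-O3 at the transition state of the pentafluorophenyl member. Turning to the two remaining aldehydes, at the transition state of the 3,5-difluorophenyl member, C6-O3 is less advanced than C5-C8, and at the transition state of the 2-furyl member, C5-C8 is further along than C6-O3.

Where on the path does each transition state stand? The transition state of the fluoro member is early, and the transition state of the 3,5-difluorophenyl member is early. In the same way, the transition state of the 2-furyl member is early, while the transition state of the pentafluorophenyl member is central.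

One quantity remains: the charges on O3 and C8, the two aldehyde atoms that take up new bonds. Start at the oxygen, where you find O3 with a charge of -0.47 e at the transition state of the fluoro member and O3 with a charge of -0.45 e at the transition state of the pentafluorophenyl member. Next to these stand O3 with a charge of -0.46 e at the transition state of the 3,5-difluorophenyl member and O3 with a charge of -0.46 e at the transition state of the 2-furyl member. Move over to the carbon, where you find C8 with a charge of 0.15 e at the transition state of the fluoro member and C8 with a charge of 0.16 e at the transition state of the pentafluorophenyl member. Then come C8 with a charge of 0.16 e at the transition state of the 3,5-difluorophenyl member and C8 with a charge of 0.17 e at the transition state of the 2-furyl member.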